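`COC(=O)[C:5](C)=[N+:1]=[N-:2].Cl[C:8]#[CH:4]`

Two bonds have to be made: C5-C4 forms and N2-C8 forms. No bond of the drawn structures is broken outright. The partners are `COC(=O)[C:5](C)=[N+:1]=[N-:2]`, in which C5 carries a methyl group and a methyl ester group and is joined through N1 to the terminal N2, and `Cl[C:8]#[CH:4]`, in which C8 bears the chlorine atom and C4 bears a hydrogen atom. In the same step C5-N1 drops to a single bond, and the triple bond C4-C8 is drawn as a double bond in the product. The result is `COC(=O)[C@:5]1(C)[N:1]=[N:2][C:8](Cl)=[CH:4]1`, a five-membered ring that holds two nitrogen atoms, with the chlorine on the carbon next to N2 and with C5 as a carbon bonded to four other atoms. At the saddle point the reacting atoms form a ring of five atoms, and the ester carbonyl group is s-trans to the reacting C5-N1 double bond.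

The saddle point and the minima on both sides were optimised at B3LYP-D3(BJ)/def2-SVP in the gas phase; every other level enters as a single point on those geometries. Three questions are open. How high is the barrier at the geometry's own level? What does each of the other levels give for it? By how much does each of them differ from the geometry's own level, and in which direction?

As a convention, energies are given in electronic energy at B3LYP-D3(BJ)/def2-SVP in the gas phase, unless something else is named, and a barrier is counted from the separated molecules. At the level of the optimisation itself the step has a barrier in electronic energy above the separated molecules at B3LYP-D3(BJ)/def2-SVP in the gas phase that comes to 14.0 kcal/mol. With the dispersion term left out and the basis set kept, the single points yield a barrier in electronic energy above the separated molecules at B3LYP/def2-SVP//B3LYP-D3(BJ)/def2-SVP in the gas phase that comes to 20.6 kcal/mol. Next in the list of levels comes a barrier in electronic energy above the separated molecules at B3LYP/6-31G(d)//B3LYP-D3(BJ)/def2-SVP in the gas phase that comes to 18.8 kcal/mol. With the dispersion term back in place the calculation finds a barrier in electronic energy above the separated molecules at B3LYP-D3(BJ)/6-31G(d)//B3LYP-D3(BJ)/def2-SVP in the gas phase that comes to 12.2 kcal/mol. The remaining level assigns to the step a barrier in electronic energy above the separated molecules at ωB97X-D/6-311+G(d,p)//B3LYP-D3(BJ)/def2-SVP in the gas phase that comes to 17.6 kcal/mol.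

The reaction energies are a separate matter. For the ring closure the optimised structures lead to a reaction energy of -50.4 kcal/mol in electronic energy between the separate, relaxed molecules of the two sides at B3LYP-D3(BJ)/def2-SVP in the gas phase. The other single points give a reaction energy of -43.8 kcal/mol in electronic energy between the separate, relaxed molecules of the two sides at B3LYP/def2-SVP//B3LYP-D3(BJ)/def2-SVP in the gas phase and a reaction energy of -48.8 kcal/mol in electronic energy between the separate, relaxed molecules of the two sides at B3LYP/6-31G(d)//B3LYP-D3(BJ)/def2-SVP in the gas phase. They are joined by a reaction energy of -55.3 kcal/mol in electronic energy between the separate, relaxed molecules of the two sides at B3LYP-D3(BJ)/6-31G(d)//B3LYP-D3(BJ)/def2-SVP in the gas phase and by a reaction energy of -54.6 kcal/mol in electronic energy between the separate, relaxed molecules of the two sides at ωB97X-D/6-311+G(d,p)//B3LYP-D3(BJ)/def2-SVP in the gas phase.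

Now the shifts against the geometry's own level, in the same order. At B3LYP-D3(BJ)/def2-SVP, in electronic energy, the D3(BJ) dispersion term lowers the barrier, counted from the separated molecules, by 6.6 kcal/mol. In electronic energy in the gas phase, the change from B3LYP-D3(BJ)/def2-SVP to B3LYP/6-31G(d)//B3LYP-D3(BJ)/def2-SVP raises the barrier, counted from the separated molecules, by 4.9 kcal/mol. In electronic energy in the gas phase, the change from B3LYP-D3(BJ)/def2-SVP to B3LYP-D3(BJ)/6-31G(d)//B3LYP-D3(BJ)/def2-SVP lowers the barrier, counted from the separated molecules, by 1.8 kcal/mol. In electronic energy in the gas phase, the change from B3LYP-D3(BJ)/def2-SVP to ωB97X-D/6-311+G(d,p)//B3LYP-D3(BJ)/def2-SVP raises the barrier, counted from the separated molecules, by 3.7 kcal/mol.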